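`N#CC[C:3]#[N+:9][S-:1].CC/[CH:7]=[CH:6]/C=O>>CC[C@@H:7]1[S:1][N:9]=[C:3](CC#N)[C@H:6]1C=O`

`CC[C:3]#[N+:9][S-:1].CC/[CH:7]=[CH:6]/C=O>>CC[C:3]1=[N:9][S:1][C@@H:7](CC)[C@@H:6]1C=O`

The pair shown is made of two reactions of a single class: from left to right as drawn, a 1,3-dipolar cycloaddition of a nitrile sulfide to an alkene each time.

One group separates the two drawings: C3 bears a cyanomethyl group in the cyanomethyl member and an ethyl group in the ethyl member. On the left-hand side of each reaction stand two molecules. One is the nitrile sulfide, an open chain in which S1 is bonded to N9 and N9 is triple-bonded to C3, with a formal negative charge on S1 and a formal positive charge on N9. The other is the same aldehyde in both members: its C6-C7 double bond has the aldehyde group on C6 and an ethyl group on C7. The right-hand side of each reaction is a single molecule built on a five-membered ring. The ring atoms are S1, N9, C3, C6 and C7, and the two formal charges are gone. Two bonds form, C3-C6 and S1-C7. C3-N9 is now a double bond, and C6-C7 drops to a single bond. The changed group sits directly on C3, an atom whose bonds change: on the left at the carbon end of the nitrile sulfide, on the right on the ring carbon between N9 and C6.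

Reaction energies are ranked with their signs, the more negative being the lower, and not ranked at 1.0 kcal/mol or less apart; the four numbers rest on the structures optimised at B3LYP-D3(BJ)/def2-SVP, on which the harmonic frequencies are computed at the same level; what is compared throughout is the reaction energy at B3LYP-D3(BJ)/def2-SVP in the gas phase; a reaction energy is, for both members, the difference between the separate, relaxed molecules of the two sides, left-hand side subtracted from right-hand side; a molecule's zero-point-corrected energy takes in, beside the electronic energy, the energy that its harmonic vibrations keep at absolute zero.

In electronic energy the cyanomethyl member shows a reaction energy of -47.3 kcal/mol, the ethyl member one of -39.1 kcal/mol; the cyanomethyl member's reaction energy is the lower of the two, by 8.2 kcal/mol.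

The cyanomethyl member has a reaction energy of -43.8 kcal/mol in the zero-point-corrected energy, the ethyl member one of -36.0 kcal/mol; the cyanomethyl member's reaction energy is the lower of the two, by 7.8 kcal/mol.

The difference, the ethyl member's reaction energy less the cyanomethyl member's, is what a formal exchange would cost or give: the ethyl member's reaction forwards together with the cyanomethyl member's backwards.

On going from electronic energy to the zero-point-corrected energy the reaction energy of the cyanomethyl member shifts by +3.5 kcal/mol, the one of the ethyl member by +3.1 kcal/mol; the difference reads +8.2 kcal/mol in electronic energy and +7.8 kcal/mol in the zero-point-corrected energy and so changes by 0.4 kcal/mol.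

From 621 reactions of this class 1,131 pairs were formed and counted: one reaction energy shifts by 3.9 kcal/mol and a pair's difference by 0.3 kcal/mol (median sizes); in eight pairs out of ten the difference changes by 0.7 kcal/mol at most; ranking is possible in electronic energy for 879 pairs: in the zero-point-corrected energy the ranking comes out the same in 833, opposite in none, too close to call in 46; this pair was itself counted.

Looking ahead to the next pair of this class, take the difference as it stands in electronic energy and use that value in the zero-point-corrected energy: eight pairs out of ten stay within 0.7 kcal/mol; the lower member stays the lower in 833 of 879 pairs that can be ranked; one reaction energy alone shifts by 3.9 kcal/mol in the median, at least double the 0.3 kcal/mol of a difference; agreement between the two settings is counted; the accuracy of the harmonic treatment is a separate matter.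

For this pair the rule is off by 0.4 kcal/mol, a miss within the 0.7 kcal/mol that covers eight pairs in ten; in electronic energy as in the zero-point-corrected energy, the lower reaction energy belongs to the cyanomethyl member.

How often such an estimate holds was counted on some computed cases of the class; for further cases it may hold less often.

The electronic reaction energies are better taken from ωB97M-V/def2-TZVP, which on the same geometries gives -55.2 kcal/mol for the cyanomethyl member and -46.1 kcal/mol for the ethyl member.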